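Here is the problem on the board: `C=[N:3][N:6](C)CN.C[NH:9]C>>C=[N:3][N:9](C)C.C[NH:6]CN`. How high is the barrier, and is the transition state early or late? We want the answer in the following convention. The energies are electronic energies at B3LYP-D3/TZVP in the gas phase, each side as the set optimised it, each molecule on its own: the energies and the saddle point come from the RGD1 data set, which assigned the saddle point to this reaction with a trained classifier and reports no path followed from it at a DFT level. Ours are the bond orders (Wiberg, IAO basis) and the IAO charges, at B3LYP-D3(BJ)/def2-SVP on the set's geometries.

Let us read the structures. In `C=[N:3][N:6](C)CN` the imine nitrogen N3 is bonded to the amine nitrogen N6, which also carries a methyl group and an aminomethyl group. In `C[NH:9]C` the nitrogen N9 carries two methyl groups and the hydrogen H9. In the products N3 is bonded to N9, and the former H9 sits on N6. So two bonds form, N6-H9 and N9-N3, and two bonds break, H9-N9 and N6-N3. The reacting atoms H9, N9, N3 and N6 form a ring of four atoms at the transition state.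

What does that ring look like? The optimised saddle point shows 1.05 Å for N6-H9 and 2.10 Å for N9-N3 and 1.75 Å for H9-N9 and 1.81 Å for N6-N3 at the transition state.

How far has the hydrogen exchange come, set against the swap of nitrogen partners? On the forming pair, the bond order of N6-H9 at the transition state, 0.74, is larger than that of N9-N3, 0.45. On the breaking pair, the bond order of H9-N9 at the transition state, 0.15, is smaller than that of N6-N3, 0.60. In shares of change, N6-H9 has made 81% of its change in bond order at the transition state, and N9-N3 has made 38% of its change in bond order. Likewise H9-N9 has made 84% of its change in bond order, and N6-N3 has made 50% of its change in bond order.

Where does that place the saddle point as a whole? We find that on average the four forming and breaking bonds stand at 63% of their change in bond order, and the transition state is late.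

Now the heights. What does the four-membered ring cost? The calculation gives a barrier of 67.0 kcal/mol above the separate reactants. For the balance between the two sides we have a 2.0 kcal/mol reaction energy. The way back has a 64.9 kcal/mol reverse barrier above the separate products.

The answer: a barrier of 67.0 kcal/mol above the separate reactants at B3LYP-D3/TZVP; a late transition state. A second calculation, at the more reliable ωB97M-V/def2-TZVP//B3LYP-D3(BJ)/def2-SVP and with each molecule at its lowest located minimum, gives this step a forward barrier of 75.3 kcal/mol.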